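`C/[N:4]=[C:9](\C(F)(F)F)[O:7][c:3]1ccc(C=O)cc1>>C[N:4]([C:9](C(F)(F)F)=[O:7])[c:3]1ccc(C=O)cc1`

`C/[N:4]=[C:9](\C(F)(F)F)[O:7][c:3]1ccc(Cl)cc1>>C[N:4]([C:9](C(F)(F)F)=[O:7])[c:3]1ccc(Cl)cc1`

Each of the two reactions drawn here, read from left to right, is a Chapman rearrangement.

The two structures differ at one position of the benzene ring: the formyl member carries a formyl group there, the chloro member a chlorine atom. That position is the ring carbon para to C3, three ring bonds from C3 in either direction. The changed group therefore stands on no atom that gains or loses a bond and on no neighbour of such an atom; it lies further off, across the ring.

Each reactant is an aryl imidate. The imidate carbon C9 bears the trifluoromethyl group and is joined to O7 by a single bond and to N4 by a double bond. N4 carries a methyl group, and O7 links C9 to the ring carbon C3.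

In both members alike, a new bond C3-N4 forms and C3-O7 breaks, and the ring carbon C3 exchanges its oxygen for a nitrogen. As drawn, O7-C9 rises to a double bond and C9-N4 drops to a single bond.

Each product is a tertiary amide, a trifluoroacetamide. Its nitrogen N4 bears the methyl group, the ring and the carbonyl carbon C9, and O7 is the carbonyl oxygen, bonded to C9 alone.

One set of geometries, from B3LYP-D3(BJ)/def2-SVP, serves both levels; every barrier below is an electronic energy in the gas phase; a gap is called only where it is larger than 1.0 kcal/mol; a barrier means, for both members, the height above the reactant at its lowest located minimum. At M06-2X/def2-TZVP one finds a barrier of 44.0 kcal/mol for the formyl member and of 47.8 kcal/mol for the chloro member, a gap of 3.8 kcal/mol with the formyl member as the lower. The formyl member's barrier stands at 40.4 kcal/mol and the chloro member's at 43.8 kcal/mol at ωB97M-V/def2-TZVP; the formyl member's is the lower by 3.4 kcal/mol. Set against M06-2X/def2-TZVP, ωB97M-V/def2-TZVP moves the formyl member's barrier by -3.6 kcal/mol and the chloro member's by -4.0 kcal/mol; the gap between the two, counted as the chloro member's barrier less the formyl member's, changes from +3.8 kcal/mol to +3.4 kcal/mol, by 0.4 kcal/mol. Taking the counted pairs of the class together, 178 pairs of 132 reactions, barriers move by 3.0 kcal/mol in the median, gaps by 0.3 kcal/mol, each taken without its sign; in eight of ten pairs the gap moves by 0.5 kcal/mol at most; 97 of the pairs have a gap that is called at M06-2X/def2-TZVP: at ωB97M-V/def2-TZVP the order is kept in 88 of these, turned round in none and too close to call in 9; the count holds this pair too. With a further pair of the class in view, the estimate of the gap at ωB97M-V/def2-TZVP is the gap at M06-2X/def2-TZVP, to within 0.5 kcal/mol in eight cases of ten; the barriers themselves move at least twice as far: 3.0 kcal/mol in the median against 0.3 kcal/mol; these numbers leave aside how near either level comes to the truth. This pair's own move of the gap, 0.4 kcal/mol, lies within the 0.5 kcal/mol of eight in ten; the pair's order holds: the formyl member has the lower barrier at M06-2X/def2-TZVP and at ωB97M-V/def2-TZVP.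

How often such an estimate holds was counted on some computed cases of the class; for further cases it may hold less often.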